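`C/[N:3]=[C:6](\C)[O:8][c:9]1ccccc1F>>C[N:3]([C:6](C)=[O:8])[c:9]1ccccc1F`

`CC(=O)c1cccc[c:9]1[O:8]/[C:6](C)=[N:3]/C>>CC(=O)c1cccc[c:9]1[N:3](C)[C:6](C)=[O:8]`

As drawn, from left to right, either reaction is a Chapman rearrangement.

The single change between the two structures is one ring substituent: the fluoro member carries a fluorine atom where the acetyl member carries an acetyl group. Each reactant is an aryl imidate: a benzene ring bonded through C9 to O8, O8 bonded to C6, and C6 double-bonded to N3. C6 also bears a methyl group, and N3 bears one of its own. Keep the atoms straight: the aryl group moves from O8 to N3 in one drawn step. C9-N3 forms and C9-O8 breaks. O8-C6 rises to a double bond, and C6-N3 drops to a single bond. The varied group stands on the ring carbon directly next to C9, so it sits on no atom that gains or loses a bond, but one bond away from such an atom. The atoms of the varied group take no part in the drawn bond changes. Each product is a tertiary amide: N3 carries its methyl group, the ring through C9, and C6, now a carbonyl carbon double-bonded to O8. The fluorine atom or the acetyl group still stands next to C9 there.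

Electronic energy and the level B3LYP-D3(BJ)/def2-SVP apply to every barrier here; a gap is called only where it is larger than 1.0 kcal/mol; the geometries come from the gas phase for both media; either member's barrier starts from the reactant at its lowest located minimum. In the gas phase the calculation gives 40.7 kcal/mol for the fluoro member and 32.3 kcal/mol for the acetyl member: the two lie 8.4 kcal/mol apart, and the acetyl member has the lower barrier. The fluoro member's barrier stands at 38.4 kcal/mol and the acetyl member's at 31.6 kcal/mol in a conductor-like polarizable continuum model of acetonitrile; the gap is 6.8 kcal/mol, and the lower barrier is the acetyl member's. Between the gas phase and the conductor-like model of acetonitrile the two barriers move by -2.3 kcal/mol (the fluoro member) and -0.7 kcal/mol (the acetyl member); taken as the acetyl member's barrier less the fluoro member's, the gap is -8.4 kcal/mol in the gas phase and -6.8 kcal/mol in the conductor-like model of acetonitrile, a move of 1.6 kcal/mol. Over 178 counted pairs, made of 132 reactions of this class, barriers move by 2.1 kcal/mol in the median, gaps by 0.7 kcal/mol, each taken without its sign; in eight of ten pairs the gap moves by 1.6 kcal/mol at most; the order that is called in the gas phase, in 99 pairs, stands in the conductor-like model of acetonitrile in 77, is turned round in none and is too close to call in 22; this pair is one of those counted. With a further pair of the class in view, the gap in the conductor-like model of acetonitrile is estimated as the gap in the gas phase, plus or minus 1.6 kcal/mol in eight cases of ten; a barrier by itself moves by 2.1 kcal/mol in the median, at least twice as far as a gap (0.7 kcal/mol); these numbers leave aside how near the continuum model comes to the truth. This pair's gap moves by 1.6 kcal/mol, within the allowance of 1.6 kcal/mol; the order of the two holds, with the acetyl member the lower in the gas phase as in the conductor-like model of acetonitrile.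

How often such an estimate holds was counted on some computed cases of the class; for further cases it may hold less often.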